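The ring of `CCC(=O)[C:8]1=[CH:2][N:6](C)[C:1](=[O:5])[C:3]1=[O:9]` has five atoms. C1 carries O5 as a carbonyl group and stands between N6 and C3. N6 bears a methyl group, C3 carries O9 as a second carbonyl group, and C8, next to C3, bears the propanoyl group. C2 bears one hydrogen and is drawn double to C8.

What leaves the ring, and which bonds go with it? The step as drawn is `CCC(=O)[C:8]1=[CH:2][N:6](C)[C:1](=[O:5])[C:3]1=[O:9]>>CCC(=O)[C:8](/[CH:2]=[N:6]/C)=[C:3]=[O:9].[C-:1]#[O+:5]`.

As drawn, from left to right, this step is a loss of carbon monoxide from a pyrrole-2,3-dione to an imidoylketene.

N6-C1 breaks and C1-C3 breaks, and these are the two bonds that hold C1 in the ring. C1 departs with O5 as `[C-]#[O+]`. C1-O5 rises to a triple bond, N6-C2 rises to a double bond, C8-C2 drops to a single bond and C3-C8 rises to a double bond, and the open chain `CCC(=O)C(=C=O)/C=N/C` remains.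

On which geometries do the energies rest? The saddle point and the minima on both sides were optimised at B3LYP-D3(BJ)/def2-SVP in gas phase, and every other level here is a single point on those geometries. How high is the barrier at the level of the optimisation, and what do the single points give for this same saddle point?

Unless the sentence names something else, read every energy as electronic energy at B3LYP-D3(BJ)/def2-SVP in the gas phase and every barrier as measured from the reactant at its lowest located minimum. The saddle point stands at a 40.8 kcal/mol barrier in electronic energy above the reactant at its lowest located minimum at B3LYP-D3(BJ)/def2-SVP in the gas phase.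

Now the single points. The first of them gives a 38.2 kcal/mol barrier in electronic energy above the reactant at its lowest located minimum at B3LYP/6-31G(d)//B3LYP-D3(BJ)/def2-SVP in the gas phase. A second functional on that basis set arrives at a 40.4 kcal/mol barrier in electronic energy above the reactant at its lowest located minimum at M06-2X/6-31G(d)//B3LYP-D3(BJ)/def2-SVP in the gas phase. That functional with a further basis set yields a 38.3 kcal/mol barrier in electronic energy above the reactant at its lowest located minimum at M06-2X/6-311+G(d,p)//B3LYP-D3(BJ)/def2-SVP in the gas phase. The last single point returns to the basis set of the optimisation and comes to a 48.8 kcal/mol barrier in electronic energy above the reactant at its lowest located minimum at PBE0-D3(BJ)/def2-SVP//B3LYP-D3(BJ)/def2-SVP in the gas phase.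

What lies between the two sides of the step, with each molecule relaxed on its own? The level of the optimisation has a 37.6 kcal/mol reaction energy in electronic energy between the separate, relaxed molecules of the two sides at B3LYP-D3(BJ)/def2-SVP in the gas phase. The first single point gives a 31.3 kcal/mol reaction energy in electronic energy between the separate, relaxed molecules of the two sides at B3LYP/6-31G(d)//B3LYP-D3(BJ)/def2-SVP in the gas phase. Next comes a 32.9 kcal/mol reaction energy in electronic energy between the separate, relaxed molecules of the two sides at M06-2X/6-31G(d)//B3LYP-D3(BJ)/def2-SVP in the gas phase. The further basis set yields a 27.4 kcal/mol reaction energy in electronic energy between the separate, relaxed molecules of the two sides at M06-2X/6-311+G(d,p)//B3LYP-D3(BJ)/def2-SVP in the gas phase. The last single point comes to a 46.6 kcal/mol reaction energy in electronic energy between the separate, relaxed molecules of the two sides at PBE0-D3(BJ)/def2-SVP//B3LYP-D3(BJ)/def2-SVP in the gas phase.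

How large is each difference in the barrier, counted against the level of the geometries? Starting with the first single point, with B3LYP-D3(BJ)/def2-SVP as the reference, B3LYP/6-31G(d)//B3LYP-D3(BJ)/def2-SVP gives a barrier, counted from the reactant at its lowest located minimum, that is 2.6 kcal/mol lower, in electronic energy in the gas phase. For the second functional on that basis set, with B3LYP-D3(BJ)/def2-SVP as the reference, M06-2X/6-31G(d)//B3LYP-D3(BJ)/def2-SVP moves the barrier, counted from the reactant at its lowest located minimum, by no more than 0.4 kcal/mol, in electronic energy in the gas phase: the two values count as about the same. With the further basis set, with B3LYP-D3(BJ)/def2-SVP as the reference, M06-2X/6-311+G(d,p)//B3LYP-D3(BJ)/def2-SVP gives a barrier, counted from the reactant at its lowest located minimum, that is 2.5 kcal/mol lower, in electronic energy in the gas phase. For the last single point, with B3LYP-D3(BJ)/def2-SVP as the reference, PBE0-D3(BJ)/def2-SVP//B3LYP-D3(BJ)/def2-SVP gives a barrier, counted from the reactant at its lowest located minimum, that is 8.0 kcal/mol higher, in electronic energy in the gas phase.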